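Let's read the bonds straight off the reaction as drawn: `C[Si](C)(C)[C@H:5]1[CH2:3][CH:2]=[C:8]1C(F)(F)F>>C[Si](C)(C)/[CH:5]=[C:8](/C(F)(F)F)[CH:2]=[CH2:3]`. You can see that C5-C3 breaks, and that no pair of atoms acquires a new bond. Now look at the remaining bonds. C5-C8 rises to a double bond. C2-C3 rises to a double bond. C8-C2 drops to a single bond. The silicon group stays on C5 and the trifluoromethyl group stays on C8, while the four-membered ring on the left has gone on the right.

The step drawn here, read from left to right, is an electrocyclic ring opening of a cyclobutene.

So what are we asking? How high is the barrier? When you change the kind of energy, where does that barrier stand? And where does it stand when you change the level?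

Note the common footing: here the level is ωB97M-V/def2-TZVP//B3LYP-D3(BJ)/def2-SVP in the gas phase, energies are told in electronic energy and a barrier is measured from the reactant at its lowest located minimum, save where something else is named. On that footing, the calculation places the saddle point at a 35.2 kcal/mol barrier above the reactant at its lowest located minimum, in electronic energy at ωB97M-V/def2-TZVP//B3LYP-D3(BJ)/def2-SVP in the gas phase.

Now go through the kinds of energy, one at a time. Zero-point energy is the vibrational energy that a molecule keeps even in its lowest vibrational state. Bring that term in and you arrive at a 33.5 kcal/mol barrier above the reactant at its lowest located minimum, in electronic energy with zero-point energy at ωB97M-V/def2-TZVP//B3LYP-D3(BJ)/def2-SVP in the gas phase. What about enthalpy? There you have a 33.5 kcal/mol barrier above the reactant at its lowest located minimum, in enthalpy at ωB97M-V/def2-TZVP//B3LYP-D3(BJ)/def2-SVP in the gas phase. And free energy? The harmonic treatment yields a 33.2 kcal/mol barrier above the reactant at its lowest located minimum, in free energy (harmonic, 1 atm) at ωB97M-V/def2-TZVP//B3LYP-D3(BJ)/def2-SVP in the gas phase. Treat the low modes differently and you find a 33.5 kcal/mol barrier above the reactant at its lowest located minimum, in free energy (low modes after Grimme, 1 atm) at ωB97M-V/def2-TZVP//B3LYP-D3(BJ)/def2-SVP in the gas phase. Next, switch the standard state. The harmonic treatment now stands at a 33.2 kcal/mol barrier above the reactant at its lowest located minimum, in free energy (harmonic, 1 M) at ωB97M-V/def2-TZVP//B3LYP-D3(BJ)/def2-SVP in the gas phase. The low-mode treatment stands at a 33.5 kcal/mol barrier above the reactant at its lowest located minimum, in free energy (low modes after Grimme, 1 M) at ωB97M-V/def2-TZVP//B3LYP-D3(BJ)/def2-SVP in the gas phase.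

Let's return to electronic energy and vary the level instead, keeping the structures in place. Here, on the geometries optimised at B3LYP-D3(BJ)/def2-SVP, the saddle point's and those of the minima on both sides, the barrier in electronic energy above the reactant at its lowest located minimum in the gas phase comes to 33.5 kcal/mol at B3LYP-D3(BJ)/def2-SVP, 37.0 kcal/mol at M06-2X/6-31G(d), 34.9 kcal/mol at PBE0-D3(BJ)/def2-TZVP, 37.4 kcal/mol at ωB97X-D/6-311+G(d,p) and 35.2 kcal/mol at ωB97M-V/def2-TZVP.

How does each level compare with the one that produced the geometries? Take them in turn. From B3LYP-D3(BJ)/def2-SVP to M06-2X/6-31G(d)//B3LYP-D3(BJ)/def2-SVP the barrier, counted from the reactant at its lowest located minimum, rises by 3.5 kcal/mol; both barriers are in electronic energy in the gas phase. Next, from B3LYP-D3(BJ)/def2-SVP to PBE0-D3(BJ)/def2-TZVP//B3LYP-D3(BJ)/def2-SVP the barrier, counted from the reactant at its lowest located minimum, rises by 1.4 kcal/mol; both barriers are in electronic energy in the gas phase. Finally, from B3LYP-D3(BJ)/def2-SVP to ωB97X-D/6-311+G(d,p)//B3LYP-D3(BJ)/def2-SVP the barrier, counted from the reactant at its lowest located minimum, rises by 3.9 kcal/mol; both barriers are in electronic energy in the gas phase.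

Where does the step lead?

The path has a -5.2 kcal/mol reaction energy between the minima at the two ends of the path, in electronic energy at B3LYP-D3(BJ)/def2-SVP in the gas phase.

It also has a -4.0 kcal/mol reaction energy between the minima at the two ends of the path, in electronic energy at ωB97M-V/def2-TZVP//B3LYP-D3(BJ)/def2-SVP in the gas phase.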